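`CC(=O)OCc1ccc(-[n:7]2[n:5][n:8][c:4](C)[n:9]2)cc1`

A methyl group sits on C4, and a phenyl ring sits on N7. That phenyl ring carries, para to N7, a methylene group bound to the oxygen of an acetate ester. Both substituents stand on a tetrazole, a five-membered ring of one carbon and four nitrogens. Going round the ring from N7, the atoms run N5, N8, C4, N9 and back to N7. N5, N8 and N9 carry no substituent. The reaction as drawn is `CC(=O)OCc1ccc(-[n:7]2[n:5][n:8][c:4](C)[n:9]2)cc1>>CC(=O)OCc1ccc([N-:7][N+:9]#[C:4]C)cc1.[N:5]#[N:8]`.

What leaves the ring? On the product side N5 and N8 stand apart from everything else as dinitrogen. They are the two neighbouring ring atoms that bear no group, and N5-N8 is drawn there as a triple bond.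

Which bonds tie that pair to the rest of the ring? N7-N5 and C4-N8 do, and both break. One molecule goes in and two come out.

What remains of the ring? An open chain remains, with the phenyl ring on N7, then N9, then C4 with its methyl group. N9 stays bonded to both of its ring neighbours, and C4-N9 is drawn in the product as a triple bond.

Where do the formal charges stand? The reactant as drawn has none. In the chain, N7 bears a negative formal charge and N9 a positive one, so the product stays neutral overall. No bond of the phenyl ring, the ester group or the methyl group stands among those that change.

What energy separates the reactant from the saddle point on the way to these products?

Energies are electronic, at B3LYP-D3(BJ)/def2-SVP; the barrier is counted from the minimum at the reactant end of the path; each number in a solvent rests on single points at the gas-phase geometries and is set against the gas phase; 0.5 kcal/mol or less counts as about the same. For this step the calculation finds a barrier of 38.9 kcal/mol in the gas phase. With the conductor-like model, acetonitrile raises the barrier by 0.8 kcal/mol; toluene raises it by 0.5 kcal/mol: the second counts as about the same as in the gas phase. With SMD, acetonitrile raises the barrier by 1.6 kcal/mol; toluene raises it by 1.2 kcal/mol. For acetonitrile SMD leaves the barrier 0.8 kcal/mol above the conductor-like model's, the larger of the two gaps between the models.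

By charge is meant the IAO charge. The labelled atoms are the five atoms of the tetrazole ring as drawn, C4, N5, N7, N8 and N9; among them C4-N8 and N7-N5 break, and C4-N9 and N5-N8 are drawn as triple bonds in the products. The labelled atoms bear 0.49 e less charge, whatever its sign, at the transition state than at the reactant end of the path. In every 100 steps computed alike whose labelled atoms bear over 0.10 e less charge, signs aside, at the transition state, acetonitrile in the conductor-like model lowers the barrier in 31, raises it in 34 and leaves it about the same in 35: this step belongs to the 34 with the higher barrier; in SMD acetonitrile raises this step's barrier.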